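A: Start with what the forecaster had on the desk. It saw the drawn reactant `CNNCCO`, the two drawn products `[CH2-]/[NH+]=N\C` and `CO`, the list of bonds that change, and the method. It saw no energy, no optimised geometry, no bond order.

B: Then read the structures for me. What has to happen?

A: The labelled reaction is `C[NH:3][NH:1][CH2:5][CH2:9]O>>C/[N:3]=[NH+:1]\[CH2-:5].O[CH3:9]`. C9 bears the hydroxyl group and is joined to C5. C5 is joined to N1, and N1 to N3, which bears a methyl group and H3. C9-C5 breaks. N3-H3 breaks. C9-H3 forms. C9 leaves with its hydroxyl group and with H3 as the alcohol. What stays has a formal negative charge on C5 and a formal positive charge on N1.

B: And the reacting atoms?

A: N3, N1, C5, C9 and H3 close a ring of five atoms at the transition state.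

B: How did the forecaster get from there to a barrier?

A: The forecaster reasoned that the hydrogen would have to cross a cramped ring at an acute angle. It thought that the carbon-carbon bond should cleave heterolytically and put charge on C5. The forecaster judged that the hydroxyl group would not help C9 to take up a hydrogen. It expected only slight support from the methyl group. From a cramped, charge-separating fragmentation it expected a very high barrier.

B: And where would the saddle point lie?

A: The forecaster argued that a neutral alcohol next to a charge-separated fragment should cost energy. It concluded that the transition state should therefore be late. The hydrogen was expected to be past the midpoint of its way. The forming bond to C9 should then be moderately stretched, and the forecaster thought that the breaking bond to N3 should be considerably extended.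

B: Good. Now the geometry. What does the hydrogen look like on the carbon side?

A: The optimised saddle point has C9-H3 measuring 1.45 Å at the transition state, and the finished bond in the alcohol has C9-H3 measuring 1.11 Å at the product end of the path. On that length, the blind forecast of 1.35 Å for C9-H3 at the transition state is 0.10 Å shorter than the calculated value and counts as a hit.

B: The nitrogen side?

A: The path sets out with N3-H3 measuring 1.02 Å at the reactant end of the path and reaches N3-H3 measuring 1.26 Å at the transition state. The forecast of 1.45 Å for N3-H3 is 0.19 Å longer than the calculated value.

B: The carbon-carbon bond had no committed length, but I want to see it.

A: The computed structures show C9-C5 measuring 1.53 Å at the reactant end of the path and then C9-C5 measuring 2.52 Å at the transition state.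

B: Lengths of different bonds are awkward to set side by side. How far has each bond come?

A: A convention is needed: by bond order is meant the Wiberg bond order in the IAO basis, by charge the IAO charge, at B3LYP-D3(BJ)/def2-SVP. With that, C9-H3 has made 47% of its change in bond order at the transition state, and N3-H3 has made 46% of its change in bond order. For the skeleton bond, C9-C5 has made 66% of its change in bond order.

B: Which of the two breaking bonds has gone further?

A: At the transition state, C9-C5 is further along than N3-H3. The bond orders say it too: the bond order of N3-H3 at the transition state, 0.49, is larger than that of C9-C5, 0.33.

B: And the two bonds that stay in the fragment?

A: The calculation finds a C5-N1 bond order of 1.39 at the transition state and an N1-N3 bond order of 1.10.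

B: One event or several?

A: Along the path the bonds change in one stage, with a synchronicity of 0.88 at the transition state.

B: Then the position of the saddle point as a whole.

A: On average the three forming and breaking bonds stand at 53% of their change in bond order at the transition state. As for its place on the path, the blind forecast that the transition state would be late does not hold: the saddle point is central.

B: That leaves the energies. Counted how?

A: In what comes next, barriers are counted from the minimum at the reactant end of the path; unless something else is named they are given in electronic energy, in the gas phase, at ωB97M-V/def2-TZVP//B3LYP-D3(BJ)/def2-SVP. The two ends of the path are separated by a reaction energy in electronic energy between the minima at the two ends of the path at ωB97M-V/def2-TZVP//B3LYP-D3(BJ)/def2-SVP in the gas phase that comes to 23.4 kcal/mol.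

B: And the climb?

A: The fragmentation has to pass a 78.6 kcal/mol barrier in electronic energy above the minimum at the reactant end of the path at ωB97M-V/def2-TZVP//B3LYP-D3(BJ)/def2-SVP in the gas phase. Regarding that height, the blind forecast of 60.0 kcal/mol for the barrier in electronic energy above the minimum at the reactant end of the path at ωB97M-V/def2-TZVP//B3LYP-D3(BJ)/def2-SVP in the gas phase lies 18.6 kcal/mol under the calculated value.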